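How high is the barrier of this ring closure in two kinds of calculation, and where does the difference between them stand among steps of its kind?

Start with the drawing, `C=C=[C:4]=[C:5]=[C:3](C)[NH2:2]>>C=C=[C:4]1[C-:5]=[C:3](C)[NH2+:2]1`, where C3 carries an amino group and a methyl group. Sorted by what happens to the bonds, this step stands with steps that start from one molecule, from a public data set, recomputed alike, in which likewise a carbon-nitrogen bond forms and a carbon-carbon double bond becomes a single bond. Membership goes by the changing bonds and by which of them share an atom, not by what else the molecule bears; the largest member has 10 non-hydrogen atoms.

Now the reactant, atom by atom. It is an open chain of five carbons joined by four consecutive double bonds. One end of the chain is a methylene end, and the other end is C3, which bears the methyl group and the nitrogen N2 with its two hydrogens. Next along from C3 stands C5, which carries no hydrogen and is double-bonded to both C3 and C4. C4 also carries no hydrogen, and its other double bond runs to an unlabelled carbon, which is in turn double-bonded to the methylene end. Along the chain, C3 and C5 stand between N2 and C4.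

In the step, the new bond N2-C4 forms and C5-C4 drops to a single bond. The product holds a four-membered ring of N2, C3, C5 and C4. N2, with its two hydrogens, now bears a positive formal charge, and C5 bears a negative formal charge. C4 now has three bonded neighbours: N2, C5 and the unlabelled carbon outside the ring.

Gas phase, electronic energies, barriers from the minimum at the reactant end of the path; the geometries come from B3LYP-D3(BJ)/def2-SVP. At M06-2X/def2-TZVP this step's barrier is 66.6 kcal/mol, at ωB97M-V/def2-TZVP 61.6 kcal/mol: a move by -5.0 kcal/mol. That move has a median of -1.2 kcal/mol in its class (96 steps computed alike) and runs from -2.0 kcal/mol to 0.0 kcal/mol in eight of ten: this step lies under the lower end of that span. For a next step computed alike expect the barrier at ωB97M-V/def2-TZVP within 1.2 kcal/mol of its barrier at M06-2X/def2-TZVP plus the class's median: of the steps counted, eight of ten or more bear that out. This step's own barriers, 66.6 kcal/mol at M06-2X/def2-TZVP and 61.6 kcal/mol at ωB97M-V/def2-TZVP, differ by 5.0 kcal/mol; adding the median gives 65.4 kcal/mol and leaves 3.8 kcal/mol: outside the allowance. This step is one of the 96 steps counted.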